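`F/[CH:8]=[CH:1]/[CH:9]=[CH2:7].COC(=O)[C:6](F)=[CH2:3]>>COC(=O)[C@@:6]1(F)[C@H:8](F)[CH:1]=[CH:9][CH2:7][CH2:3]1`

`F/[CH:8]=[CH:1]/[CH:9]=[CH2:7].COC(=O)[C:6](CO)=[CH2:3]>>COC(=O)[C@:6]1(CO)[C@@H:8](F)[CH:1]=[CH:9][CH2:7][CH2:3]1`

Read from left to right, both reactions drawn here are of one class: each is a Diels-Alder reaction.

The fluoro member and the hydroxymethyl member differ in one group on C6: a fluorine atom in the fluoro member, a hydroxymethyl group in the hydroxymethyl member. The diene is the same molecule in both, a four-carbon chain running C7, C9, C1, C8, with double bonds C7-C9 and C1-C8, a methylene end at C7 and a fluorine atom on the other end, C8. Each dienophile is an unsaturated methyl ester with the double bond C3-C6: C3 is a methylene end, and C6 carries the methyl ester group beside the changed group. In both reactions, two bonds form, C7-C3 and C8-C6, and no bond breaks. C7-C9, C1-C8 and C3-C6 each drop to a single bond, and C9-C1 rises to a double bond. The changed group therefore stands directly on a reacting atom, C6, which gains a bond to C8. Each product is a six-membered carbocycle of C6, C8, C1, C9, C7 and C3 with its one ring double bond at C9-C1. It has a fluorine atom on C8, and C6 holds the methyl ester group and the changed group.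

The zero of both barriers is the separated molecules; the energies at both levels rest on the geometries optimised at B3LYP-D3(BJ)/def2-SVP; the numbers compared are electronic energies in the gas phase; two barriers that lie 1.0 kcal/mol or less apart count as too close to call.

At M06-2X/def2-TZVP the calculation gives 17.6 kcal/mol for the fluoro member and 16.1 kcal/mol for the hydroxymethyl member, a gap of 1.5 kcal/mol with the hydroxymethyl member as the lower.

At ωB97M-V/def2-TZVP one finds a barrier of 18.7 kcal/mol for the fluoro member and of 17.0 kcal/mol for the hydroxymethyl member: the hydroxymethyl member has the lower barrier, by 1.7 kcal/mol.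

Going from M06-2X/def2-TZVP to ωB97M-V/def2-TZVP, the barrier of the fluoro member moves by +1.1 kcal/mol, that of the hydroxymethyl member by +0.9 kcal/mol; the gap between the two, counted as the hydroxymethyl member's barrier less the fluoro member's, changes from -1.5 kcal/mol to -1.7 kcal/mol, by 0.2 kcal/mol.

For the 3,577 pairs counted in this class, which 3,821 reactions make up, the sizes of the moves have these medians: 0.8 kcal/mol for a barrier, 0.2 kcal/mol for a gap; for eight of ten gaps the move is 0.3 kcal/mol or less; counted over the 1,957 pairs whose gap is called at M06-2X/def2-TZVP: the same order at ωB97M-V/def2-TZVP in 1,832, the other order in none, too close to call in 125; this pair is one of those counted.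

As for a further pair of this class, the gap at M06-2X/def2-TZVP carries over to ωB97M-V/def2-TZVP as it is, within 0.3 kcal/mol in eight cases of ten; against a gap's 0.2 kcal/mol, a barrier's own median move is 0.8 kcal/mol: twice as much or more; these numbers are on the change of level alone, not on how true either level is.

This pair's own move of the gap, 0.2 kcal/mol, lies within the 0.3 kcal/mol that covers eight cases of ten; the pair's order holds: the hydroxymethyl member has the lower barrier at M06-2X/def2-TZVP and at ωB97M-V/def2-TZVP.

How often such an estimate holds was counted on some computed cases of the class; for further cases it may hold less often.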